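`[CH3:6][OH:3].CC(C)OC[CH:8]=[O:7]`

You have four bonds to account for, H6-C8 and H3-O7 to make, H6-C6 and O3-H3 to break, in this reaction as drawn: `[CH3:6][OH:3].CC(C)OC[CH:8]=[O:7]>>[CH2:6]=[O:3].CC(C)OC[CH2:8][OH:7]`. As drawn, from left to right, this step is an uncatalysed transfer of two hydrogens from an alcohol to a carbonyl group. Which molecule is which? The alcohol is methanol: C6 carries three hydrogens, H6 among them, and O3 carries H3. The carbonyl partner is an aldehyde, with C8 doubly bonded to O7. C8 also bears one hydrogen and a methylene group, and that methylene group carries an ether oxygen with an isopropyl group on it. What is new in the products? C6-O3 rises to a double bond, giving formaldehyde, with two hydrogens left on C6. C8-O7 drops to a single bond, giving an alcohol, with C8 now a methylene carbon and O7 a hydroxyl oxygen. B3LYP-D3(BJ)/def2-SVP, gas phase, for energies, geometries and harmonic frequencies alike; in this class two molecules meet at the saddle point, and both barriers count from the separated molecules. The energy that vibrations keep at absolute zero, the zero-point energy, differs between starting point and saddle point: that difference is added to the electronic barrier. The electronic barrier of this step, 19.5 kcal/mol, becomes 17.4 kcal/mol with zero-point energy: the correction amounts to -2.1 kcal/mol. 131 steps of the class are counted: their median correction is -2.4 kcal/mol, and four of five run from -2.9 kcal/mol to -2.0 kcal/mol; this step's correction lies inside that range. Taking 2.4 kcal/mol off the electronic barrier of each of these steps gave the one with zero-point energy to within 0.5 kcal/mol in at least four cases in five: the margin to keep. The rule's answer for this step is 17.1 kcal/mol, the calculated barrier 17.4 kcal/mol; they part by 0.3 kcal/mol: inside the margin. This step's electronic barrier is better taken from ωB97M-V/def2-TZVP, which on the same geometries gives 28.4 kcal/mol.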